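The forecaster thought of an insertion on seeing the structures. It pictured a charge-separated three-atom unit that takes one hydrogen and one carbon out of a plain alkane in the same step. As drawn, partner A is `[H]/[N:4]=[NH+:7]\[C-:2](C)O`, which bears C2, N4 and N7, and partner B is `C[CH2:6]C`, which bears H6 and C6. The drawn structures say what must happen. C6-H6 breaks. N4-H6 forms. C2-C6 forms. The product, `CC(C)C(C)(O)NN`, carries no formal charges.

How high should the climb be? The forecaster reasoned that the alkane would bring only a sigma bond to be broken and no polarisation to help. It thought that the two methyl groups on C6 would give some support to the positive character that it expected at that carbon as the hydrogen leaves. The forecaster argued that the methyl and hydroxyl groups on C2 would make this carbon somewhat poorer as a nucleophile, and that this would add a little to the barrier. Against that, the forecaster assumed a step that releases much energy, and it reasoned that this would keep the barrier from being prohibitive.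

What should the saddle point look like? The forecaster expected the hydrogen transfer to be the more advanced event, with the new nitrogen-hydrogen contact partly made. The carbon-carbon contact was expected to remain long. The forecaster judged that the energy release would pull the saddle point toward the reactants. Weighing the advanced hydrogen motion against the trailing carbon-carbon contact, it concluded that the transition state would be central.

Geometry is the question to settle at the start. The optimised saddle point is marked by a single imaginary frequency of 1207i cm-1, and it has an N4-H6 distance of 1.25 Å at the transition state. On this length, the forecast of 1.35 Å for N4-H6 is 0.10 Å longer than the calculated value and counts as a hit. For reference, the path ends with an N4-H6 distance of 1.02 Å at the product end of the path.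

The bond that gives up the hydrogen is the next thing to look at. The path begins with a C6-H6 distance of 1.10 Å at the reactant end of the path, and the saddle point shows a C6-H6 distance of 1.48 Å at the transition state. In the motion across the saddle point, C6-H6 makes up 54% of the stretching of the three forming and breaking bonds in the imaginary mode, and N4-H6 makes up 46% of the stretching of the three forming and breaking bonds in the imaginary mode.

Where do the two carbons stand? The calculation finds a C2-C6 distance of 2.55 Å at the transition state. The forecast of 2.35 Å for C2-C6 is 0.20 Å shorter than the calculated value. At the other end of the reaction there is a C2-C6 distance of 1.58 Å at the product end of the path.

How far has each bond come by then? A word on the measures is needed here: the charges are IAO charges and the bond orders are of Wiberg's kind, in the IAO basis, at B3LYP-D3(BJ)/def2-SVP. By these measures, N4-H6 has covered 57% of the way to its product bond order at the transition state, and C6-H6 has covered 57% of the way to its product bond order. For the carbon-carbon contact, C2-C6 has covered 30% of the way to its product bond order. Over all of them, the three forming and breaking bonds have made 48% of their change in bond order on average. Regarding the place of the saddle point, the blind forecast that the transition state would be central holds: this is a central transition state.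

What does it cost to get there? The convention comes before any energy: the level is ωB97M-V/def2-TZVP//B3LYP-D3(BJ)/def2-SVP in the gas phase and the energies are given in electronic energy, unless something else is named; a barrier is counted from the separated molecules. The cost can be split between the two molecules. The 23.8 kcal/mol of electronic energy to distort partner A, the 37.1 kcal/mol of electronic energy to distort partner B and the electronic interaction energy of -30.3 kcal/mol between them add up to the barrier of 30.6 kcal/mol in electronic energy above the separated molecules at B3LYP-D3(BJ)/def2-SVP in the gas phase.

That leaves the height of the barrier itself. A second functional on the same geometries yields a barrier of 35.9 kcal/mol in electronic energy above the separated molecules at M06-2X/def2-TZVP//B3LYP-D3(BJ)/def2-SVP in the gas phase. The reference value is a barrier of 34.9 kcal/mol in electronic energy above the separated molecules at ωB97M-V/def2-TZVP//B3LYP-D3(BJ)/def2-SVP in the gas phase. As to the height, the blind forecast of 27.0 kcal/mol for the barrier in electronic energy above the separated molecules at ωB97M-V/def2-TZVP//B3LYP-D3(BJ)/def2-SVP in the gas phase lies 7.9 kcal/mol under the calculated value.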